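In `F[C:8](=[CH2:3])/[CH:9]=[CH:7]/CCC/[CH:6]=[CH:4]/Cl>>F[C:8]1=[CH:9][C@H:7]2CCC[C@@H:6]2[C@@H:4](Cl)[CH2:3]1`, two bonds have to be made: C3-C4 and C7-C6. Nothing is broken outright. C3-C8, C9-C7 and C4-C6 each drop to a single bond, and C8-C9 rises to a double bond. In the reactant a chain of three methylene groups joins C7 to C6, with fluorine on C8 and chlorine on C4. Both halogens stay where they are, and the product carries a six-membered ring fused to a five-membered ring.

As drawn, from left to right, this step is an intramolecular Diels-Alder reaction.

The saddle point and the minima on both sides were optimised at B3LYP-D3(BJ)/def2-SVP in gas phase. At that saddle point the shape is trans. Every other level here is a single point on those structures. For anyone planning around a computed barrier, three questions are open. How high is the barrier at the level that found the geometry? What do the other levels give for this one saddle point? How far does each of them sit from the geometry's own value?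

Start with the height of the climb. Unless the sentence names something else, read every energy as electronic energy at B3LYP-D3(BJ)/def2-SVP in the gas phase and every barrier as measured from the reactant at its lowest located minimum. The geometry's own level gives a 27.8 kcal/mol barrier at B3LYP-D3(BJ)/def2-SVP in the gas phase, in electronic energy, above the reactant at its lowest located minimum.

Two levels that share a functional and differ in basis set come next. The calculation arrives at a 30.2 kcal/mol barrier at M06-2X/6-31G(d)//B3LYP-D3(BJ)/def2-SVP in the gas phase, in electronic energy, above the reactant at its lowest located minimum. Its partner comes out at a 30.7 kcal/mol barrier at M06-2X/6-311+G(d,p)//B3LYP-D3(BJ)/def2-SVP in the gas phase, in electronic energy, above the reactant at its lowest located minimum. The next level in line brings a 27.5 kcal/mol barrier at PBE0-D3(BJ)/def2-TZVP//B3LYP-D3(BJ)/def2-SVP in the gas phase, in electronic energy, above the reactant at its lowest located minimum. The last of the set stands at a 34.4 kcal/mol barrier at ωB97X-D/def2-TZVP//B3LYP-D3(BJ)/def2-SVP in the gas phase, in electronic energy, above the reactant at its lowest located minimum.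

Now the product end of the step, in the same order of levels. The geometry's own level opens with a reaction energy of -34.1 kcal/mol at B3LYP-D3(BJ)/def2-SVP in the gas phase, in electronic energy, between the reactant and the product, each at its lowest located minimum. The shared pair starts with a reaction energy of -39.7 kcal/mol at M06-2X/6-31G(d)//B3LYP-D3(BJ)/def2-SVP in the gas phase, in electronic energy, between the reactant and the product, each at its lowest located minimum. Its second member brings a reaction energy of -36.9 kcal/mol at M06-2X/6-311+G(d,p)//B3LYP-D3(BJ)/def2-SVP in the gas phase, in electronic energy, between the reactant and the product, each at its lowest located minimum. The next entry is a reaction energy of -39.5 kcal/mol at PBE0-D3(BJ)/def2-TZVP//B3LYP-D3(BJ)/def2-SVP in the gas phase, in electronic energy, between the reactant and the product, each at its lowest located minimum. The set closes with a reaction energy of -36.1 kcal/mol at ωB97X-D/def2-TZVP//B3LYP-D3(BJ)/def2-SVP in the gas phase, in electronic energy, between the reactant and the product, each at its lowest located minimum.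

That leaves the third question, taken level by level against the geometry's own barrier. For the first of the shared pair, in electronic energy in the gas phase, the change from B3LYP-D3(BJ)/def2-SVP to M06-2X/6-31G(d)//B3LYP-D3(BJ)/def2-SVP raises the barrier, counted from the reactant at its lowest located minimum, by 2.4 kcal/mol. For its partner, in electronic energy in the gas phase, the change from B3LYP-D3(BJ)/def2-SVP to M06-2X/6-311+G(d,p)//B3LYP-D3(BJ)/def2-SVP raises the barrier, counted from the reactant at its lowest located minimum, by 2.9 kcal/mol. Then, in electronic energy in the gas phase, the change from B3LYP-D3(BJ)/def2-SVP to PBE0-D3(BJ)/def2-TZVP//B3LYP-D3(BJ)/def2-SVP moves the barrier, counted from the reactant at its lowest located minimum, by 0.3 kcal/mol: the two values count as about the same. Finally, in electronic energy in the gas phase, the change from B3LYP-D3(BJ)/def2-SVP to ωB97X-D/def2-TZVP//B3LYP-D3(BJ)/def2-SVP raises the barrier, counted from the reactant at its lowest located minimum, by 6.6 kcal/mol.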